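`Fc1cccc([C:2]#[N+:1][O-:7])c1.C[C:5](C)=[CH2:3]`

On C2 sits a meta-fluorophenyl ring, on C5 two methyl groups, and C3 is a bare methylene end: `Fc1cccc([C:2]#[N+:1][O-:7])c1.C[C:5](C)=[CH2:3]>>C[C:5]1(C)[O:7][N:1]=[C:2](c2cccc(F)c2)[CH2:3]1`. The step drawn here, read from left to right, is a 1,3-dipolar cycloaddition of a nitrile oxide to an alkene. The left partner, `[O-:7][N+:1]#[C:2]c1cccc(F)c1`, is the aryl nitrile oxide: C2 is triple-bonded to N1, N1 bears O7, and the formal charges are plus on N1 and minus on O7. The right partner, `[CH2:3]=[C:5](C)C`, is isobutene, whose double bond is C3-C5. Its two ends differ as drawn: C3 bears two hydrogens, C5 bears none. The product, `C[C:5]1(C)[CH2:3][C:2](c2cccc(F)c2)=[N:1][O:7]1`, is an isoxazoline, a neutral five-membered ring. The ring takes three atoms from the nitrile oxide, C2, N1 and O7, and two from the alkene, C3 and C5. Two bonds are new on the product side: C2-C3 joins the nitrile oxide carbon to the methylene end, and O7-C5 joins the oxygen to the carbon bearing the two methyl groups. What is gone is multiple-bond character, with no atom leaving: C3-C5 drops to a single bond, and C2-N1, triple in the nitrile oxide, is a double bond in the ring. Reaction energies are differences between the separate, relaxed molecules of the two sides; the comparison is of electronic energies in the gas phase; both levels are run on one set of geometries, from B3LYP-D3(BJ)/def2-SVP. This step's reaction energy is -46.6 kcal/mol at B3LYP-D3(BJ)/def2-SVP and -53.1 kcal/mol at ωB97M-V/def2-TZVP: a shift of -6.5 kcal/mol. Over 1,539 counted steps of this class, the median shift is -7.2 kcal/mol, with eight of ten between -9.6 kcal/mol and -5.8 kcal/mol; among those counted, this step lies inside that span. With a further step of this class in hand, the estimate of the reaction energy at ωB97M-V/def2-TZVP is the value at B3LYP-D3(BJ)/def2-SVP less 7.2 kcal/mol, with a margin of 2.4 kcal/mol (how far that span reaches from its median); it is the shift's spread that the margin measures: how near either level comes to the true value is another matter. This step by the rule: -46.6 kcal/mol less 7.2 kcal/mol comes to -53.8 kcal/mol, against -53.1 kcal/mol at ωB97M-V/def2-TZVP, 0.7 kcal/mol away, inside the margin.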